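The opening thought on seeing these structures goes to where a ring of six atoms can meet a triple bond: `O=c1o[cH:7][c:6](C(F)(F)F)[cH:9][cH:8]1.COB(OC)[C:4]#[CH:3]>>COB(OC)[C:4]1=[CH:3][C@@H:7]2OC(=O)[C@H:8]1[CH:9]=[C:6]2C(F)(F)F`. The step drawn here, read from left to right, is a Diels-Alder reaction of a 2-pyrone with an alkyne. Partner A is `O=c1[cH:8][cH:9][c:6](C(F)(F)F)[cH:7]o1`, which bears C6, C7, C8 and C9, and partner B is `[CH:3]#[C:4]B(OC)OC`, which bears C3 and C4. In the ring, C7 stands next to the ring oxygen, C8 stands next to the carbonyl carbon, and the trifluoromethyl group sits on C6. On the alkyne, C4 bears the boron atom with its two methoxy groups, and C3 bears a hydrogen. Two bonds form in the step as drawn, C7-C3 and C8-C4. In the product the ring oxygen and the carbonyl carbon make a bridge between C7 and C8, and double bonds join C3 to C4 and C6 to C9.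

The forecaster reasoned that the pyrone would react through its four-carbon stretch from C7 over C6 and C9 to C8. The forecaster pictured a single transition state in which both new bonds would grow. It thought that the trifluoromethyl group would drain these four carbons of electron density. The forecaster judged C7 to be the most electrophilic of them on account of the ring oxygen beside it. It reasoned that the boron on C4 would act as an acceptor and, mistakenly, that C3 would carry the larger coefficient of the nucleophilic orbital; such an acceptor in fact makes C3 the electrophilic end of the alkyne. On the forecaster's premise, C7-C3 should be the shorter and more developed bond, and C8-C4 should trail it. The forecaster argued that the pyrone would pay a cost in lost stabilization, while the small alkyne and the two strong new sigma bonds would help. The forecaster judged the barrier from this balance and expected one length for each forming bond. The forecaster expected those lengths to place the transition state at the centre of the path.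

For the energies, barriers are counted from the separated molecules; unless something else is named they are given in electronic energy, in the gas phase, at ωB97M-V/def2-TZVP//B3LYP-D3(BJ)/def2-SVP. The height of the climb is the next question. A first value is a barrier in electronic energy above the separated molecules at B3LYP-D3(BJ)/def2-SVP in the gas phase that comes to 13.2 kcal/mol. The second value is a barrier in electronic energy above the separated molecules at ωB97M-V/def2-TZVP//B3LYP-D3(BJ)/def2-SVP in the gas phase that comes to 19.1 kcal/mol. The blind forecast of 24.0 kcal/mol for the barrier in electronic energy above the separated molecules at ωB97M-V/def2-TZVP//B3LYP-D3(BJ)/def2-SVP in the gas phase was 4.9 kcal/mol too high. The cost of reshaping the two molecules divides between them: the electronic distortion energy of partner B at B3LYP-D3(BJ)/def2-SVP in the gas phase, 10.1 kcal/mol, is smaller than that of partner A, 22.7 kcal/mol. Against this cost stands an electronic interaction energy of -19.7 kcal/mol between the two distorted partners at the transition state at B3LYP-D3(BJ)/def2-SVP in the gas phase. The balance of the whole step is a reaction energy of -36.0 kcal/mol in electronic energy between the separate, relaxed molecules of the two sides at ωB97M-V/def2-TZVP//B3LYP-D3(BJ)/def2-SVP in the gas phase.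

Which pair of frontier orbitals lies closer? The gap from the HOMO of partner A to the LUMO of partner B at B3LYP-D3(BJ)/def2-SVP, 6.9 eV, is larger than the gap from the HOMO of partner B to the LUMO of partner A at B3LYP-D3(BJ)/def2-SVP, 5.3 eV. By bond order is meant the Wiberg bond order in the IAO basis, by charge the IAO charge, at B3LYP-D3(BJ)/def2-SVP. Charge moves between the molecules at the saddle point: partner B has given up 0.04 e of charge at the transition state, and partner A has taken up 0.04 e of charge at the transition state.

The geometry of the saddle point comes next. The optimised structure has C7-C3 at 1.99 Å at the transition state. The forecast of 2.15 Å for C7-C3 was 0.16 Å too long. The other forming bond appears as C8-C4 at 2.53 Å. The forecast of 2.40 Å for C8-C4 was 0.13 Å too short, which counts as a hit. For comparison, the finished bicycle has C7-C3 at 1.52 Å at the product end of the path and C8-C4 at 1.54 Å.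

How far have the bonds come? Inside the ring, the saddle point shows a bond order of 1.42 for C9-C6 at the transition state, a bond order of 1.44 for C8-C9 and a bond order of 1.27 for C6-C7. The alkyne shows a bond order of 2.42 for C4-C3. Of the new bonds, C7-C3 has covered 46% of the way to its product bond order, and C8-C4 has covered 23% of the way to its product bond order. The two forming bonds have made 35% of their change in bond order on average. The step has a synchronicity of 0.68 at the transition state. The path has a single stage. The blind forecast that the transition state would be central does not hold: the saddle point is early.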